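Start with the groups that sit on the reacting atoms in this step: `CS/[CH:6]=[CH:4]/[C:1](C)=[CH2:7].N#C[C:8]#[CH:9]>>CS[C@H:6]1[CH:4]=[C:1](C)[CH2:7][C:8](C#N)=[CH:9]1`. As drawn, from left to right, this step is a Diels-Alder reaction with an alkyne as the dienophile. What do you find on the left? The diene `[CH2:7]=[C:1](C)/[CH:4]=[CH:6]/SC` is a chain of four carbons, C6, C4, C1 and C7. C6 is one end and carries the methylthio group; C7 is the other end, a methylene. Next to C7, C1 bears a methyl group. And the alkyne `[CH:9]#[C:8]C#N`? Its two carbons are C8, which carries the cyano group, and C9, which carries a hydrogen. On the right stands one molecule, `CS[C@H:6]1[CH:4]=[C:1](C)[CH2:7][C:8](C#N)=[CH:9]1`, with a six-membered carbon ring. Which bonds are new? Two of them: C7-C8 forms, and C6-C9 forms. Which are gone? None breaks outright; the drawn bond types change instead. C4-C6 drops to a single bond, C7-C1 drops to a single bond, and C1-C4 rises to a double bond. C8-C9, drawn triple on the left, is drawn double on the right. In the product, C6 is a stereocentre, drawn with a defined configuration. A reaction energy is the difference between the separate, relaxed molecules of the two sides; one set of geometries, optimised at B3LYP-D3(BJ)/def2-SVP, serves both levels; electronic energies in the gas phase are used throughout. The reaction energy of this step is -65.9 kcal/mol at M06-2X/def2-TZVP, -69.2 kcal/mol at ωB97M-V/def2-TZVP, a shift of -3.3 kcal/mol. In this class, with 121 steps counted, shifts run from -5.1 kcal/mol to -3.3 kcal/mol in eight cases of ten, with a median of -4.1 kcal/mol; this step is among those counted and lies at the upper end of that span. As to a further step of the class, take 4.1 kcal/mol off its reaction energy at M06-2X/def2-TZVP to estimate the one at ωB97M-V/def2-TZVP, usually to within 1.0 kcal/mol (how far the span above reaches from its median); the margin is on the shift between the two levels alone, not on how accurate either level is. Worked on this step, -65.9 kcal/mol less 4.1 kcal/mol makes -70.0 kcal/mol, where ωB97M-V/def2-TZVP gives -69.2 kcal/mol, a gap of 0.8 kcal/mol, inside the margin.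

How often such an estimate holds was counted on some computed cases of the class; for further cases it may hold less often.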